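Which bonds have to be made and broken in `CC/[CH:6]=[N+:1](/C)[O-:5].C/[CH:9]=[CH:7]/C(F)(F)F>>CC[C@H:6]1[N:1](C)[O:5][C@H:9](C)[C@H:7]1C(F)(F)F`? C6-C7 and O5-C9 are the two that form. Nothing is drawn as breaking, yet C6-N1 drops to a single bond and C7-C9 drops to a single bond. What do the structures say beyond that? C6 carries the ethyl group and a double bond to N1; N1 carries the positive charge, a methyl group and O5, which holds the negative charge. On the alkene, C9 bears a methyl group and C7 the trifluoromethyl group. The product is a five-membered ring running C6, N1, O5, C9, C7. The step drawn here, read from left to right, is a 1,3-dipolar cycloaddition of a nitrone to an alkene.

Before any energy can be trusted, one thing has to be known: at which level was the saddle point found? It and the minima on both sides were optimised at B3LYP-D3(BJ)/def2-SVP, and every other level here is a single point on those structures. At the saddle point the five reacting atoms form a ring, and the shape is endo. Endo and exo go by the alkene's methyl group here, and not by its trifluoromethyl group. What remains open is plain enough. Does a second level give this saddle point the barrier of the first? Does a third? Unless something else is named, barriers are counted from the separated molecules and given in electronic energy, in the gas phase, at B3LYP-D3(BJ)/def2-SVP.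

Begin with the first of the other levels, and ask only what going there does to the barrier. From B3LYP-D3(BJ)/def2-SVP to M06-2X/6-31G(d)//B3LYP-D3(BJ)/def2-SVP the barrier, counted from the separated molecules, moves by 0.6 kcal/mol: the two values count as about the same; both barriers are in electronic energy in the gas phase. That is one level, and a sceptic asks for another before saying anything. What does the remaining level do? From B3LYP-D3(BJ)/def2-SVP to M06-2X/def2-TZVP//B3LYP-D3(BJ)/def2-SVP the barrier, counted from the separated molecules, rises by 7.1 kcal/mol; both barriers are in electronic energy in the gas phase.

With both shifts stated, what are the barriers themselves, level by level? One set of structures, the saddle point and the minima on both sides as optimised at B3LYP-D3(BJ)/def2-SVP, gives a barrier in electronic energy above the separated molecules in the gas phase of 8.4 kcal/mol at B3LYP-D3(BJ)/def2-SVP, 9.0 kcal/mol at M06-2X/6-31G(d) and 15.5 kcal/mol at M06-2X/def2-TZVP.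

One more question stays: how much energy separates the relaxed molecules of the left side from the ring on the right, and what does each level say of it? The calculation gives a reaction energy that comes to -30.1 kcal/mol in electronic energy between the separate, relaxed molecules of the two sides at B3LYP-D3(BJ)/def2-SVP in the gas phase. Next comes a reaction energy that comes to -40.1 kcal/mol in electronic energy between the separate, relaxed molecules of the two sides at M06-2X/6-31G(d)//B3LYP-D3(BJ)/def2-SVP in the gas phase. The third value is a reaction energy that comes to -30.7 kcal/mol in electronic energy between the separate, relaxed molecules of the two sides at M06-2X/def2-TZVP//B3LYP-D3(BJ)/def2-SVP in the gas phase.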